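`CC(C)O[C:9](/[CH:3]=[CH:6]\[CH:2]=[CH:1]/[CH:5]=[CH2:11])=[CH2:10]`

How far has the C11-C10 bond come when the path crosses the saddle point?

I start with the drawing: `CC(C)O[C:9](/[CH:3]=[CH:6]\[CH:2]=[CH:1]/[CH:5]=[CH2:11])=[CH2:10]>>CC(C)O/[C:9]1=[CH:3]/[CH:6]=[CH:2]\[CH:1]=[CH:5]/[CH2:11][CH2:10]1`. I walk the chain atom by atom: C10, C9, C3, C6, C2, C1, C5, C11. Double and single bonds alternate along it, and each end is a methylene carbon. An isopropoxy group sits on C9, right next to the C10 end. C11-C10 is the new bond. The product is drawn with an eight-membered ring. No bond breaks outright. The rest is a shuffle along the chain. C9-C10, C6-C3, C1-C2 and C11-C5 each drop to a single bond. C3-C9, C2-C6 and C5-C1 each rise to a double bond.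

As drawn, from left to right, this step is an 8 pi electrocyclic ring closure of an octatetraene. The overall barrier would be counted from the lowest conformer of the tetraene; the reactant end of the computed path is a coiled form of the chain that lies above that conformer, so a height counted from that end is smaller and is not the overall barrier of the reaction.

I now have my questions. How far apart are C11 and C10 at the saddle point? Do the bonds along the chain move with the closing bond? What charge do the two ends carry?

I take the distance now. The optimised structure has C11-C10 at 2.35 Å at the transition state, and the finished ring has C11-C10 at 1.53 Å at the product end of the path. This is a true saddle point, with a single imaginary frequency of 298i cm-1.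

Next I want bond orders. By bond order is meant the Wiberg bond order in the IAO basis, by charge the IAO charge, at B3LYP-D3(BJ)/def2-SVP. The closing bond shows a C11-C10 bond order of 0.29 at the transition state, and C11-C10 has covered 27% of the way to its product bond order.

Now the chain. Three of its bonds are drawn single on the left of the arrow and double on the right. These show a C5-C1 bond order of 1.32, a C2-C6 bond order of 1.32 and a C3-C9 bond order of 1.25. Four are drawn the other way round. The two at the chain ends show a C11-C5 bond order of 1.56 and a C9-C10 bond order of 1.49. The two inner ones show a C1-C2 bond order of 1.52 and a C6-C3 bond order of 1.55.

On to the ends of the chain. The calculation has a charge of -0.37 e on C10 at the reactant end of the path and a charge of -0.33 e on C10 at the transition state. The other end carries a charge of -0.26 e on C11 at the reactant end of the path and a charge of -0.24 e on C11 at the transition state.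

I can place the structure on the path now: the saddle point is early.

How high is the climb? Unless something else is named, barriers are counted from the minimum at the reactant end of the path and given in free energy (harmonic, 1 atm), in the gas phase, at ωB97M-V/def2-TZVP//B3LYP-D3(BJ)/def2-SVP. I get a barrier of 8.6 kcal/mol at ωB97M-V/def2-TZVP//B3LYP-D3(BJ)/def2-SVP in the gas phase, in free energy (harmonic, 1 atm), above the minimum at the reactant end of the path.

Does a continuum medium move it? At B3LYP-D3(BJ)/def2-SVP, in electronic energy, the SMD (solvation model based on density) continuum model of acetonitrile in place of the gas phase moves the barrier, counted from the reactant at its lowest located minimum, by 0.1 kcal/mol: the two values count as about the same.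

Where does the step end? The ring closes with a -18.8 kcal/mol reaction energy at ωB97M-V/def2-TZVP//B3LYP-D3(BJ)/def2-SVP in the gas phase, in free energy (harmonic, 1 atm), between the minima at the two ends of the path.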